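What is the barrier of the step `COC/[CH:9]=[CH:5]/[C:2](C)(C)[O:1][C:4]#[N:3]>>COC[C@@H:9]([CH:5]=[C:2](C)C)[N:3]=[C:4]=[O:1]`, and what does that number depend on?

C2 carries two methyl groups and the oxygen O1, and O1 bears the cyano group made of C4 and N3. C5 lies next to C2 and is doubly bonded to C9, which carries a methoxymethyl group. Across the step the N3-C9 bond forms and the O1-C2 bond breaks. C5-C9 drops to a single bond, N3-C4 drops from a triple to a double bond, and C2-C5 and O1-C4 each rise to a double bond. The reacting atoms form a ring of six atoms at the transition state. The step drawn here, read from left to right, is a [3,3]-sigmatropic rearrangement of an allylic cyanate or thiocyanate to an isocyanate or isothiocyanate.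

From the structures one would expect the tertiary carbon C2 to weaken the breaking carbon-oxygen bond. The forecaster reasoned that C2 should support positive character in the transition state. It expected the more substituted alkene at C2-C5 to ease the barrier as well. The forecaster also expected the step to run downhill, driven by the new isocyanate group and that alkene.

For all that follows, energies are given in electronic energy at ωB97M-V/def2-TZVP//B3LYP-D3(BJ)/def2-SVP in the gas phase and a barrier is counted from the reactant at its lowest located minimum, unless something else is named. The calculation gives a 16.3 kcal/mol barrier at ωB97M-V/def2-TZVP//B3LYP-D3(BJ)/def2-SVP in the gas phase, in electronic energy, above the reactant at its lowest located minimum. Concerning the height of the saddle point, the blind forecast of 20.0 kcal/mol for the barrier in electronic energy above the reactant at its lowest located minimum at ωB97M-V/def2-TZVP//B3LYP-D3(BJ)/def2-SVP in the gas phase came out 3.7 kcal/mol too high.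

The kinds of energy come next, all for this one saddle point. Zero-point energy brings a 14.8 kcal/mol barrier at ωB97M-V/def2-TZVP//B3LYP-D3(BJ)/def2-SVP in the gas phase, in electronic energy with zero-point energy, above the reactant at its lowest located minimum. Enthalpy gives a 14.9 kcal/mol barrier at ωB97M-V/def2-TZVP//B3LYP-D3(BJ)/def2-SVP in the gas phase, in enthalpy, above the reactant at its lowest located minimum. Free energy comes to a 14.8 kcal/mol barrier at ωB97M-V/def2-TZVP//B3LYP-D3(BJ)/def2-SVP in the gas phase, in free energy (harmonic, 1 atm), above the reactant at its lowest located minimum. The low modes after Grimme give a 14.7 kcal/mol barrier at ωB97M-V/def2-TZVP//B3LYP-D3(BJ)/def2-SVP in the gas phase, in free energy (low modes after Grimme, 1 atm), above the reactant at its lowest located minimum.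

The standard state of a free energy names the pressure or concentration at which each species is taken to be present, and for a dissolved species that is a fixed concentration. The change of standard state gives a 14.8 kcal/mol barrier at ωB97M-V/def2-TZVP//B3LYP-D3(BJ)/def2-SVP in the gas phase, in free energy (harmonic, 1 M), above the reactant at its lowest located minimum. With the low modes after Grimme, it gives a 14.7 kcal/mol barrier at ωB97M-V/def2-TZVP//B3LYP-D3(BJ)/def2-SVP in the gas phase, in free energy (low modes after Grimme, 1 M), above the reactant at its lowest located minimum.

Turning to the level of theory, the barrier in electronic energy above the reactant at its lowest located minimum in the gas phase, always with the saddle point and the minima on both sides as optimised at B3LYP-D3(BJ)/def2-SVP, comes to 10.7 kcal/mol at B3LYP-D3(BJ)/def2-SVP, 10.6 kcal/mol at B3LYP-D3(BJ)/6-31G(d), 20.6 kcal/mol at M06-2X/6-31G(d) and 16.3 kcal/mol at ωB97M-V/def2-TZVP. In a first comparison, set against B3LYP-D3(BJ)/def2-SVP, B3LYP-D3(BJ)/6-31G(d)//B3LYP-D3(BJ)/def2-SVP moves the barrier, counted from the reactant at its lowest located minimum, by 0.1 kcal/mol: the two values count as about the same; both barriers are in electronic energy in the gas phase. In a second comparison, set against B3LYP-D3(BJ)/def2-SVP, M06-2X/6-31G(d)//B3LYP-D3(BJ)/def2-SVP raises the barrier, counted from the reactant at its lowest located minimum, by 9.9 kcal/mol; both barriers are in electronic energy in the gas phase.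

The step leads to a reaction energy of -21.4 kcal/mol at ωB97M-V/def2-TZVP//B3LYP-D3(BJ)/def2-SVP in the gas phase, in electronic energy, between the minima at the two ends of the path. It has a reaction energy of -26.1 kcal/mol at B3LYP-D3(BJ)/def2-SVP in the gas phase, in electronic energy, between the minima at the two ends of the path. It also has a reaction energy of -23.2 kcal/mol at ωB97M-V/def2-TZVP//B3LYP-D3(BJ)/def2-SVP in the gas phase, in electronic energy, between the reactant and the product, each at its lowest located minimum. The blind forecast of -25.0 kcal/mol for the reaction energy in electronic energy between the reactant and the product, each at its lowest located minimum at ωB97M-V/def2-TZVP//B3LYP-D3(BJ)/def2-SVP in the gas phase came out 1.8 kcal/mol too low, which counts as a hit.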